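`Brc1ccc[c:7]([N+:6]#[C-:9])c1`

The reactant is a benzene ring with two substituents, a bromine atom and an isocyano group, and the isocyano group is bound to the ring through its nitrogen. The ring has six carbons, and one ring carbon bearing hydrogen separates the two substituted positions, which places the substituents meta to each other. The reacting ring carbon is C7. Both of its ring neighbours carry hydrogen, so the isocyano group is the only substituent on or next to the reacting carbon. That group consists of two atoms: N6, drawn with a formal positive charge and attached to C7, and C9, drawn with a formal negative charge and triple-bonded to N6, with no other atom on it. The reaction as drawn is `Brc1ccc[c:7]([N+:6]#[C-:9])c1>>Brc1ccc[c:7]([C:9]#[N:6])c1`. Both sides contain the same atoms, so the product is an isomer of the reactant. The bromine atom and the four ring hydrogens keep their connections. The sole change in connectivity lies at C7. Read outward from the ring, the sequence is C7, N6, C9 in the reactant and C7, C9, N6 in the product. N6 and C9 stay triple-bonded to each other on both sides, the formal charges of the reactant are absent from the product, and the substituent there is a cyano group. The question is how high the barrier of this reversal lies. No structure was relaxed in a solvent: each number there rests on single points at the gas-phase geometries and is set against the gas phase; energies are electronic, at B3LYP-D3(BJ)/def2-SVP, the barrier counted from the minimum at the reactant end of the path; 0.5 kcal/mol or less counts as about the same. The calculation finds a barrier of 42.3 kcal/mol in the gas phase. With the conductor-like model, acetonitrile raises the barrier by 0.4 kcal/mol; toluene raises it by 0.2 kcal/mol: both count as about the same as in the gas phase. With SMD, acetonitrile lowers the barrier by 0.4 kcal/mol; toluene lowers it by 0.3 kcal/mol: both count as about the same as in the gas phase. For acetonitrile SMD leaves the barrier 0.8 kcal/mol below the conductor-like model's, the larger of the two gaps between the models. By charge is meant the IAO charge. The labelled atoms are the ring carbon C7, the nitrogen N6 and the terminal carbon C9 of the isocyano group as drawn; at C7, the bond C7-N6 breaks and the new bond C7-C9 forms. At the transition state the labelled atoms bear about as much charge, signs aside, as at the reactant end of the path. In every 100 steps computed alike whose labelled atoms bear about as much charge, signs aside, at the transition state, acetonitrile in the conductor-like model lowers the barrier in 47, raises it in 18 and leaves it about the same in 35: this step belongs to the 35 with about the same barrier; in SMD acetonitrile leaves this step's barrier about the same.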